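In `CC(C)[C:5](/[CH:6]=[C:3](/C)[O:9][SiH:2](C)C)=[O:1]>>CC(C)/[C:5](=[CH:6]/[C:3](C)=[O:9])[O:1][SiH:2](C)C`, O1-Si2 forms. O9-Si2 breaks in the same step. The step drawn here, read from left to right, is a 1,5-shift of a silyl group between the two oxygens of a silyl enol ether of a 1,3-dicarbonyl compound. The reactant `C/[C:3](=[CH:6]/[C:5](=[O:1])C(C)C)[O:9][SiH:2](C)C` carries its two oxygens on one carbon chain. O1 is the carbonyl oxygen of a ketone: it is double-bonded to C5 and bears nothing else. C5 also carries an isopropyl group and is singly bonded to C6. C6 bears one hydrogen and is double-bonded to C3. C3 carries a methyl group and O9, and O9 is singly bonded to Si2. Si2 bears one hydrogen and two methyl groups, and all three stay on it through the step. The five atoms O1, C5, C6, C3 and O9 make an open chain, with Si2 attached at the O9 end. As drawn, C5 and O9 stand on the same side of the double bond C6-C3, and the methyl group on C3 stands on the opposite side. The four bonds of this chain change as well: C5-C6 rises to a double bond, C3-O9 rises to a double bond, O1-C5 drops to a single bond, and C6-C3 drops to a single bond. In the product `C[C:3](=[O:9])/[CH:6]=[C:5](\[O:1][SiH:2](C)C)C(C)C`, O1 now bears Si2, C5 bears O1, the isopropyl group and a double bond to C6, and C3 bears the methyl group and a double bond to O9, which makes C3 the new ketone carbon. The geometries come from B3LYP-D3(BJ)/def2-SVP; the barriers, electronic energies in the gas phase, count from the reactant at its lowest located minimum. 0.0 kcal/mol: by so much this step's barrier moves from B3LYP-D3(BJ)/def2-SVP, 6.2 kcal/mol, to ωB97M-V/def2-TZVP, 6.2 kcal/mol. The 49 steps of its class computed alike show +0.1 kcal/mol in the median for that change, eight of ten between -0.5 kcal/mol and +0.5 kcal/mol: this step lies inside that span. The class's median move, +0.1 kcal/mol, is small: what counts on a next step of this class computed alike is the allowance: the barrier at B3LYP-D3(BJ)/def2-SVP with the median added came within 0.6 kcal/mol of the barrier at ωB97M-V/def2-TZVP in eight of ten or more of these steps. For this step too the sum came within the allowance: 6.3 kcal/mol, 0.1 kcal/mol from its barrier at ωB97M-V/def2-TZVP.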